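Notes on this one, starting from what sits at the reacting atoms in `C[SiH:9](C)[CH2:7][C:8](c1ccc(F)cc1)=[O:1]>>C[SiH:9](C)[O:1][C:8](c1ccc(F)cc1)=[CH2:7]`: a dimethylsilyl group on a methylene carbon, and next to that methylene a carbonyl carbon carrying a para-fluorophenyl group. The step drawn here, read from left to right, is a 1,3-shift of a silyl group from carbon to oxygen.

The reactant, `C[SiH:9](C)[CH2:7][C:8](c1ccc(F)cc1)=[O:1]`, is an aryl ketone with silicon on its alpha carbon. Label by label: Si9 bears two methyl groups, one hydrogen and C7. C7 bears Si9, two hydrogens and C8. C8 bears C7, the aryl ring and O1, with C8-O1 drawn as a double bond. O1 is the carbonyl oxygen, bonded to C8 alone. No atom on either side of the reaction carries a formal charge. The fluorine stands para to the ring carbon bonded to C8, and it is not one of the reacting atoms.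

Four atoms take part, and they form an open chain: Si9, C7, C8, O1. Si9 and O1 stand at the two ends of that chain and share no bond in the reactant. One bond forms, Si9-O1, and one breaks, Si9-C7. C7-C8 rises to a double bond, and C8-O1 drops to a single bond. The methyl groups, the hydrogen on silicon and the aryl ring keep all their bonds.

New in the silyl enol ether `C[SiH:9](C)[O:1][C:8](c1ccc(F)cc1)=[CH2:7]` are the Si9-O1 bond and the C7-C8 double bond: C7 is now a methylene end with no silicon on it, and O1 now bridges C8 and Si9.

The geometries come from B3LYP-D3(BJ)/def2-SVP; the barriers, electronic energies in the gas phase, count from the reactant at its lowest located minimum. Between M06-2X/def2-TZVP and ωB97M-V/def2-TZVP this step's barrier moves by -0.5 kcal/mol: from 30.0 kcal/mol to 29.5 kcal/mol. The 83 steps of its class computed alike show -0.6 kcal/mol in the median for that change, eight of ten between -0.9 kcal/mol and -0.4 kcal/mol: this step lies inside that span. The barrier at M06-2X/def2-TZVP with the class's median added came within 0.3 kcal/mol of the barrier at ωB97M-V/def2-TZVP in eight of ten or more of these steps: allow for as much on a next step of the class. For this step the sum is 29.4 kcal/mol and the barrier at ωB97M-V/def2-TZVP 29.5 kcal/mol: 0.1 kcal/mol apart, within the allowance; without the median added the miss is 0.5 kcal/mol; this step is one of the 83 steps counted.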